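Let us begin at the reactant end of the path, where every bond is still as drawn. You have the amine `CC(C)[CH2:6][CH2:1][NH2:9]`. Find C1: it carries the amino nitrogen N9, the hydrogen H1, and the methylene carbon C6, which in turn leads to the branched carbon with its two methyl groups. Now look at what comes out: `[NH2+:9]=[CH-:1]` and `CC(C)[CH3:6]`. The molecule ends as two fragments.

Which bonds have to change for that? Read them off the two drawings. C1-C6 breaks, and that separates the fragments. C1-H1 breaks as well. C6-H1 forms, and H1 ends up on the hydrocarbon. C1, C6 and H1 are then the corners of a three-membered ring at the transition state, while N9 stays outside that ring, attached to C1.

That leaves you with questions the drawings alone cannot settle. How high is the climb? Where on the path does the top lie? Do the carbon-carbon cleavage and the making of the new bond to hydrogen go one after the other, or not?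

Two conventions come next, and then we walk. For the energies, what follows is electronic energy at B3LYP-D3(BJ)/def2-SVP in the gas phase wherever nothing else is named, with each barrier counted from the minimum at the reactant end of the path. For the bonding, charges are IAO charges and bond orders are Wiberg bond orders in the IAO basis.

Take a point near the start of the stretch and look at the three corners of the triangle, above all at the distance between H1 and the carbon it is bound for. There, at 5% of the stretch of the path in which the bonds change the electronic energy at B3LYP-D3(BJ)/def2-SVP in the gas phase is 53.3 kcal/mol above the minimum at the reactant end of the path, with C6-H1 at 1.82 Å (bond order 0.03), C1-H1 at 1.11 Å (0.92), C1-C6 at 1.82 Å (0.87).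

Where is the top? In the calculation, the transition state comes at 39% of the stretch of the path in which the bonds change. What does it cost to stand there? The path's own answer is a 96.4 kcal/mol barrier in electronic energy above the minimum at the reactant end of the path at B3LYP-D3(BJ)/def2-SVP in the gas phase. Recomputed on the same geometry, the energy comes out as a 97.2 kcal/mol barrier in electronic energy above the minimum at the reactant end of the path at ωB97M-V/def2-TZVP//B3LYP-D3(BJ)/def2-SVP in the gas phase.

Now step past the summit and look at the same three bonds again. Ask yourself which carbon holds H1 there, and what is left between C1 and C6. You find that at 52% of the stretch of the path in which the bonds change the electronic energy at B3LYP-D3(BJ)/def2-SVP in the gas phase is 92.0 kcal/mol above the minimum at the reactant end of the path, with C6-H1 at 1.15 Å (bond order 0.68), C1-H1 at 1.45 Å (0.26), C1-C6 at 2.05 Å (0.27).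

One question remains, the one on sequence. Is there an order between the cleavage of the carbon skeleton and the arrival of the hydrogen on C6? Followed across the whole stretch, along the path C1-C6 and C6-H1 change together.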